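`C[C:2]#[N+:1][CH2-:7].N#CC[CH:6]=[CH2:4]`

What changes in this ring closure when the hydrogen on C2 of the dipole is swapped for a methyl group?

Start with the drawings. The methyl member is `C[C:2]#[N+:1][CH2-:7].N#CC[CH:6]=[CH2:4]>>C[C:2]1=[N:1][CH2:7][C@H:6](CC#N)[CH2:4]1`, and the hydrogen member is `[CH:2]#[N+:1][CH2-:7].N#CC[CH:6]=[CH2:4]>>N#CC[C@@H:6]1[CH2:7][N:1]=[CH:2][CH2:4]1`. In both, the dipole meets the same alkene, `[CH2:4]=[CH:6]CC#N`, whose internal carbon C6 carries the cyanomethyl group and whose terminal carbon C4 carries only hydrogens. In the dipole, N1 stands between C2 and C7. C2-C4 forms and C7-C6 forms. The one group that differs sits directly on C2, one end of a new bond. The drawn product `C[C:2]1=[N:1][CH2:7][C@H:6](CC#N)[CH2:4]1` holds a five-membered ring, with the methyl group on C2, doubly bonded to N1.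

A blind forecast from these structures expected all of the difference to come from the group on C2. The forecaster reasoned that the dipole of the hydrogen member would bend easily into the geometry it needs. It reasoned that the methyl group would stabilise the dipole at the start and make it less eager to bend. It also expected that group to get in the way at the forming C2-C4 bond. The alkene was thought to be too nearly neutral for the methyl group to gain anything from orbital matching. The forecaster concluded that the hydrogen member would have the lower barrier and that a clear gap would separate the two members.

The setting, unless another is named: electronic energy, ωB97M-V/def2-TZVP//B3LYP-D3(BJ)/def2-SVP, the gas phase, with a barrier measured from the separated molecules. The blind forecast that the hydrogen member would have the lower barrier does not hold: the barrier in electronic energy above the separated molecules at ωB97M-V/def2-TZVP//B3LYP-D3(BJ)/def2-SVP in the gas phase for the hydrogen member, 5.9 kcal/mol, is higher than that for the methyl member, 3.8 kcal/mol. As for the size of the gap, the blind forecast of 2.0 kcal/mol for the gap by which the hydrogen member would lie below the other, both barriers taken in electronic energy above the separated molecules at ωB97M-V/def2-TZVP//B3LYP-D3(BJ)/def2-SVP in the gas phase, came out 4.1 kcal/mol too large. In the calculation, the barrier in electronic energy above the separated molecules at ωB97M-V/def2-TZVP//B3LYP-D3(BJ)/def2-SVP in the gas phase of the methyl member lies 2.1 kcal/mol below that of the hydrogen member.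

Now look at each transition state, one bond at a time. The charges are IAO charges and the bond orders are of Wiberg's kind, in the IAO basis, at B3LYP-D3(BJ)/def2-SVP. The methyl group stands on C2. The bond to ask about next is C2-C4, along with the two alkene carbons. The two members are about the same in the C2-C4 distance, the charge on C4 and the charge on C6, all at the transition state. The other new bond is C7-C6, at the opposite end of the dipole. There, C7-C6 at the transition state of the hydrogen member, 2.53 Å, is shorter than that bond at the transition state of the methyl member, 2.59 Å. Turning to each member alone, at the transition state of the methyl member, C2-C4 and C7-C6 are about equally far along, and at the transition state of the hydrogen member, C2-C4 and C7-C6 are about equally far along. On the position along the path, the transition state is early in both members.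

The charges on the two ends of the dipole come next. At C2, the charge on C2 at the transition state of the methyl member, 0.08 e, is more positive than that at the transition state of the hydrogen member, -0.09 e. At C7, the charge on C7 at the transition state of the methyl member, -0.28 e, is more negative than that at the transition state of the hydrogen member, -0.25 e.

Then there is the end of the step, where the ring is closed. Here, the reaction energy in electronic energy between the separate, relaxed molecules of the two sides at ωB97M-V/def2-TZVP//B3LYP-D3(BJ)/def2-SVP in the gas phase for the methyl member, -79.9 kcal/mol, is lower than that for the hydrogen member, -76.9 kcal/mol. Finally, the barrier in electronic energy above the separated molecules at B3LYP-D3(BJ)/def2-SVP in the gas phase for the methyl member, 1.0 kcal/mol, is lower than that for the hydrogen member, 3.2 kcal/mol.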